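Which bonds change when `FC(F)(F)/[C:3]([CH:1]=[CH2:6])=[CH:4]\COC/[CH:7]=[CH:9]/C(F)(F)F>>FC(F)(F)[C:3]1=[CH:1][CH2:6][C@H:9](C(F)(F)F)[C@H:7]2COC[C@H:4]12` goes from left to right, and how high is the barrier of that step?

Two bonds have to be made: C6-C9 and C4-C7. No bond is lost outright; the remaining four changes are changes of bond order.

Start with the left side of the drawing. C6 is the terminal methylene carbon of a vinyl group, and that vinyl group hangs on C3 through C1. C3 also carries a trifluoromethyl group and is double-bonded to C4. Read along the chain, C6, C1, C3 and C4 make up a diene. C4 carries a methylene group, which leads through an ether oxygen to a second methylene group and on to C7. C7 is double-bonded to C9, and C9 bears the second trifluoromethyl group. The diene and the alkene therefore belong to one molecule, joined by a tether of three atoms.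

Now look at the ends. C6 is one end of the diene and C9 is one end of the alkene: C6-C9 forms. C4 is the other end of the diene and C7 is the other end of the alkene: C4-C7 forms. In the product as drawn, a six-membered carbon ring runs through C1, C3, C4, C7, C9 and C6, so this is a Diels-Alder closure. In that ring C1-C3 rises to a double bond, and C6-C1, C3-C4 and C9-C7 each drop to a single bond. The tether closes a second ring: C4, C7, the two methylene carbons and the oxygen make a five-membered ring, fused to the carbon ring at C4-C7. The trifluoromethyl groups stay on C3 and C9, and the product as drawn has stereocentres at C4, C7 and C9.

No structure was relaxed in a solvent: each number there rests on single points at the gas-phase geometries and is set against the gas phase; energies are electronic, at B3LYP-D3(BJ)/def2-SVP, the barrier counted from the minimum at the reactant end of the path; 0.5 kcal/mol or less counts as about the same. For this step the calculation gives a barrier of 15.2 kcal/mol in the gas phase. Acetonitrile lowers the barrier by 1.0 kcal/mol in the conductor-like model and lowers it by 1.2 kcal/mol in SMD. Toluene lowers the barrier by 0.5 kcal/mol in the conductor-like model and lowers it by 0.4 kcal/mol in SMD: both count as about the same as in the gas phase. Between the two solvents in the conductor-like model the barrier differs by 0.5 kcal/mol, which counts as about the same. The charges are IAO charges. The labelled atoms are the six carbons C1, C3, C4, C6, C7 and C9: C6-C9 and C4-C7 form at them, C1-C3 rises to a double bond, and C6-C1, C3-C4 and C9-C7 each drop to a single bond. The labelled atoms bear about as much charge, whatever its sign, at the transition state as at the reactant end of the path. Take 100 steps computed alike whose labelled atoms bear about as much charge, signs aside, at the transition state: acetonitrile in the conductor-like model lowers the barrier in 47 of them, leaves it about the same in 35 and raises it in 18; this step is among the 47 with the lower barrier; in SMD acetonitrile lowers this step's barrier.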